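The bonds to be made and broken are named by the atom labels of `O=c1o[cH:7][cH:2][cH:4][cH:6]1.COC(=O)[C:3](NC(C)=O)=[CH2:5]>>COC(=O)[C@:3]1(NC(C)=O)[C@H:7]2OC(=O)[C@H:6]([CH:4]=[CH:2]2)[CH2:5]1`.

As drawn, from left to right, this step is a Diels-Alder reaction of a 2-pyrone with an alkene.

Which atoms of the pyrone take part? Its six-membered ring holds one oxygen and five carbons. The carbonyl carbon stands between the ring oxygen and C6. From the ring oxygen a chain of four carbons runs C7, C2, C4, C6, each bearing one hydrogen. C7 and C6 are the ends of that chain: C7 is joined to the ring oxygen, C6 to the carbonyl carbon.

What does the alkene bring? Its double bond is C5-C3. C5 is a methylene end. C3 has no hydrogen and bears two groups: a methyl ester, joined through its carbonyl carbon, and an acetylamino group, joined through nitrogen.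

Which bonds are made? Two bonds form. C6-C5 joins the chain end beside the carbonyl carbon to the methylene end. C7-C3 joins the chain end beside the ring oxygen to the alkene carbon that bears both groups.

Which bonds are broken? No bond breaks; the ring oxygen stays joined to C7 and to the carbonyl carbon. Four bonds change order instead. C5-C3 drops to a single bond. C2-C7 drops to a single bond. C6-C4 drops to a single bond. C4-C2 rises to a double bond.

What is new in the product? A six-membered carbocycle closes through C3, C7, C2, C4, C6 and C5. C7 and C6 are now bridgeheads, each with one hydrogen, spanned by the ring oxygen and the carbonyl carbon. C3 carries the ester, the acetylamino group, C5 and C7, and C5 is a ring methylene.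

B3LYP-D3(BJ)/def2-SVP, gas phase, for energies, geometries and harmonic frequencies alike; in this class two molecules meet at the saddle point, and both barriers count from the separated molecules.

Vibrations keep half a quantum each even at absolute zero: the zero-point energy; its change on the way to the saddle point goes into the barrier.

This reaction's barrier: 14.2 kcal/mol in electronic energy, 15.2 kcal/mol with zero-point energy; the correction is +1.0 kcal/mol.

Four in five of 34 counted reactions of the class show a correction from +1.3 kcal/mol to +1.7 kcal/mol, median +1.5 kcal/mol.

What to try on a further reaction of the class: add 1.5 kcal/mol, allow a margin of 0.2 kcal/mol; at least four cases in five stayed inside that.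

14.2 kcal/mol plus 1.5 kcal/mol makes 15.7 kcal/mol; computed: 15.2 kcal/mol; the gap, 0.5 kcal/mol, lies outside the margin.

How often such an estimate holds was counted on some computed cases of the class; for further cases it may hold less often.

On the same geometries the more reliable ωB97M-V/def2-TZVP gives this step an electronic barrier of 21.7 kcal/mol.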